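The starting molecule is `CC(=O)NC=C(C)C`, with labels `C[C:6](C)=[CH:2][NH:3][C:1](=[O:7])[CH3:8]`. As drawn, it is an acetyl group on a nitrogen, and that nitrogen sits on a carbon-carbon double bond. C1 is the carbonyl carbon. It holds O7 by a double bond and has two single bonds, one to the methyl carbon C8 and one to N3. N3 carries one hydrogen and is bonded to C2. C2 has one hydrogen of its own and is double-bonded to C6, which bears two methyl groups. The molecule is an open chain: there is no ring, and no atom is drawn with a formal charge.

An atom keeps its label through the whole chain. Among like atoms of a molecule, which one carries a label on is our convention, no finding. From the first structure to the last, by the labels: C8-N3 is there at the end and was not at the start; N3-C1 and C8-C1 were there at the start and are not at the end; C1-C6 forms and breaks again on the way.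

That leaves the practical questions. Which bonds change in each of the two steps? What molecule does each step give? How far has each bond come at its saddle point, and how high does that saddle point stand?

In step 1 C1-C6 forms and N3-C1 breaks. One bond forms and one breaks, and no atom is gained or lost, so reactant and product are isomers. In the reactant the acetyl carbon C1 is bonded to N3; in the product it is bonded to C6. The product is `[H]/N=C/C(C)(C)C(C)=O`, with labels `[H]/[N:3]=[CH:2]/[C:6](C)(C)[C:1](=[O:7])[CH3:8]`. In it C6 has four carbon neighbours: its two methyl groups, C2 and C1. N3-C2 rises to a double bond and C6-C2 drops to a single bond. What is drawn is an imine whose nitrogen carries one hydrogen, and next to it, on the carbon with four carbon neighbours, a methyl ketone made of C1, O7 and C8.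

At the saddle point the reacting atoms C1, N3, C2 and C6 form a ring of four atoms. How far apart are the atoms of the two changing bonds in that ring? The optimised structure has C1-C6 at 1.99 Å and N3-C1 at 1.61 Å at the saddle point of step 1. By bond order is meant the Wiberg bond order in the IAO basis, by charge the IAO charge, at B3LYP-D3(BJ)/def2-SVP on the data set's geometries. The forming bond shows a bond order of 0.48 for C1-C6 at the saddle point of step 1, and the breaking bond shows a bond order of 0.72 for N3-C1. The two bonds that only change their order come out with a bond order of 1.63 for N3-C2 and a bond order of 1.20 for C6-C2.

How high does this saddle point stand? At B3LYP-D3/TZVP in the gas phase, all energies are electronic energies, without zero-point or thermal corrections; a barrier counts from the side before its step, each molecule optimised on its own. A trained classifier tied each saddle point to its reaction in the RGD1 data set, which reports no path followed from any of them at a DFT level; the energies, at B3LYP-D3/TZVP, are the set's own; bond orders and charges are ours, at B3LYP-D3(BJ)/def2-SVP on its geometries. The calculation finds a barrier of 61.7 kcal/mol for step 1. Beside it stands a reaction energy of 16.7 kcal/mol for step 1.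

In step 2 C8-N3 forms and C8-C1 and C6-C1 break. One bond forms and two break, and one molecule gives two. In the reactant of the second step C1 is bonded to C6, to C8 and to O7. In the products its only neighbour is O7: this is carbon monoxide, `[C-]#[O+]`, with labels `[O+:7]#[C-:1]`, drawn with a triple bond and a formal charge on each atom. The methyl carbon C8, which sat on C1 in the ketone, is bonded to N3 in the second product, `CNC=C(C)C`, with labels `C[C:6](C)=[CH:2][NH:3][CH3:8]`. C2-N3 drops to a single bond and C6-C2 rises to a double bond. What is drawn is an enamine: N3 has one hydrogen and one methyl group, C2 has one hydrogen, and C6 has its two methyl groups.

At the saddle point five of the six atoms whose bonds change, namely C8, N3, C2, C6 and C1, form a ring. O7 stands outside that ring, attached to C1. How far apart are the three changing pairs there? In the computed geometry one finds C8-N3 at 2.24 Å and C8-C1 at 2.29 Å and C6-C1 at 2.23 Å at the saddle point of step 2. In bond orders, the forming bond has a bond order of 0.41 for C8-N3, and the two breaking bonds have a bond order of 0.34 for C8-C1 and a bond order of 0.26 for C6-C1. Around them stand a bond order of 2.29 for C1-O7, a bond order of 1.50 for C2-N3 and a bond order of 1.36 for C6-C2.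

And the height? The computed result is a barrier of 83.0 kcal/mol for step 2. With it comes a reaction energy of 13.7 kcal/mol for step 2. For the back reaction there is a reverse barrier of 69.3 kcal/mol for step 2.

With both steps told, the energies can be laid side by side. This chain is our joining of separate entries of the data set: one entry's product is the next entry's reactant, and its energies in the two entries agree within 0.05 kcal/mol. Whether a molecule would take this road is not something that the numbers say.

The first group of numbers is about the heights that have to be got over, within one step and over both. The largest barrier is step 2's, 83.0 kcal/mol; the largest rise, 99.7 kcal/mol, runs from the starting molecule to step 2's saddle point; both end at that saddle point: judged by electronic energy, no step of this chain is called the slowest. The largest rise from a point of this chain to a later saddle point is 99.7 kcal/mol, from the starting molecule to the saddle point of step 2. For the imine ketone in the middle, the way on from the product of step 1, 83.0 kcal/mol to get over step 2's saddle point, is higher than the way back, 45.0 kcal/mol to get over step 1's.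

The second group puts the sides and saddle points on one common scale. The product of step 1 lies 16.7 kcal/mol above the starting molecule; step 2's barrier is 83.0 kcal/mol; so its saddle point lies 99.7 kcal/mol above the starting molecule. With carbon monoxide and the enamine as its last side, this chain ends 30.4 kcal/mol above the starting molecule. Finally, no point of this chain lies higher than the saddle point of step 2, 99.7 kcal/mol above the starting molecule.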